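`COC[N:4]=[N+:7]=[N-:5].Fc1cccc([C:1]#[CH:8])c1`

Let us begin with the ring of five atoms in which the bonds change: N4, N7 and N5 from one molecule, C8 and C1 from the other. Here is the reaction as drawn, with those labels on it: `COC[N:4]=[N+:7]=[N-:5].Fc1cccc([C:1]#[CH:8])c1>>COC[n:4]1[n:7][n:5][cH:8][c:1]1-c1cccc(F)c1`. The step drawn here, read from left to right, is a 1,3-dipolar cycloaddition of an azide to an alkyne.

On the left, N4, N7 and N5 make a chain of three nitrogens. N4 carries the methoxymethyl group, N7 stands in the middle with a formal positive charge, and N5 is the end atom with a formal negative charge. In the other molecule, C1 and C8 are joined by a triple bond. C1 carries the fluorophenyl ring, with the fluorine meta to the alkyne, and C8 carries a hydrogen.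

On the right, the same five atoms are a closed ring, with N7 between N4 and N5, and with C1 and C8 side by side. Two bonds form: N4-C1 and N5-C8. Each of N4-N7, N7-N5 and C1-C8 stands in the ring on the right as well. N4 keeps its methoxymethyl group and C1 keeps its fluorophenyl ring, so the two substituents sit on neighbouring ring atoms. That gives us two pairs of atoms to follow on the board: N4 with C1, and N5 with C8.

So far we have the drawing alone, and we now fix our terms for the walk along the path: here the level is B3LYP-D3(BJ)/def2-SVP in the gas phase, energies are told in electronic energy and a barrier is measured from the complex of the two partners, save where something else is named. For the bonds, the charges are IAO charges and the bond orders are of Wiberg's kind, in the IAO basis.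

We put a finger on N4 and C1, and on N5 and C8: at 3% of the stretch of the path in which the bonds change, the electronic energy at B3LYP-D3(BJ)/def2-SVP in the gas phase is 12.4 kcal/mol above the complex of the two partners, with N4-C1 at 2.48 Å (bond order 0.07), N5-C8 at 2.46 Å (0.08). The path has a single stage.

Where does the transition state lie? The transition state lies at 30% of the stretch of the path in which the bonds change. And how high does it stand? The calculation gives a barrier that comes to 18.9 kcal/mol in electronic energy above the complex of the two partners at B3LYP-D3(BJ)/def2-SVP in the gas phase. Beside it we write a barrier that comes to 22.6 kcal/mol in electronic energy above the complex of the two partners at ωB97M-V/def2-TZVP//B3LYP-D3(BJ)/def2-SVP in the gas phase.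

How far have N4-C1 and N5-C8 come at that saddle point? The two forming bonds have made 22% of their change in bond order at the transition state, on average: by that measure (under 40% early, over 60% late) it is early; where it lies on the way, in per cent of the stretch, is another measure.

Now we return to the same two pairs, N4 with C1 and N5 with C8, on the far side of the saddle point: at 76% of the stretch of the path in which the bonds change, the electronic energy at B3LYP-D3(BJ)/def2-SVP in the gas phase is 21.2 kcal/mol below the complex of the two partners, with N4-C1 at 1.77 Å (bond order 0.85), N5-C8 at 1.55 Å (1.06). From the point at 76% of that stretch the energy has 43.2 kcal/mol yet to fall to the minimum at the product end of the path. The calculation puts the whole step at a -64.4 kcal/mol reaction energy in electronic energy between the minima at the two ends of the path at B3LYP-D3(BJ)/def2-SVP in the gas phase.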